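You ask: one saddle point can be quoted as several numbers, so what is the barrier of this step?

Start with the bonds to be made and broken in `C[Si](C)(C)/[C:8]([CH3:1])=[CH:9]/[CH:3]=[CH:6]\[CH:10]=[CH:4]\Cl>>C[Si](C)(C)[C:8](=[CH2:1])/[CH:9]=[CH:3]\[CH:6]=[CH:10]/[CH2:4]Cl`: H1-C4 forms and H1-C1 breaks. C1-C8, C9-C3 and C6-C10 each rise to a double bond, and C8-C9, C3-C6 and C10-C4 each drop to a single bond. C1 is the methyl carbon on C8, which also bears the trimethylsilyl group, and C4 carries the chlorine. As drawn, from left to right, this step is a [1,7]-sigmatropic hydrogen shift.

What needs settling? How high does the saddle point stand above the reactant, and how does that number move with the kind of energy, the level and the medium?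

We count like this: the level is ωB97M-V/def2-TZVP//B3LYP-D3(BJ)/def2-SVP in the gas phase and the energies are given in electronic energy, unless something else is named; a barrier is counted from the reactant at its lowest located minimum. For this step the calculation finds a barrier of 29.8 kcal/mol in electronic energy above the reactant at its lowest located minimum at ωB97M-V/def2-TZVP//B3LYP-D3(BJ)/def2-SVP in the gas phase.

That is the bare electronic number, and the corrections come one at a time. With zero-point energy added, the step has a barrier of 27.4 kcal/mol in electronic energy with zero-point energy above the reactant at its lowest located minimum at ωB97M-V/def2-TZVP//B3LYP-D3(BJ)/def2-SVP in the gas phase.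

The enthalpy of activation is the heat taken up at constant pressure in carrying the reactant to the saddle point. In this kind of energy the step shows a barrier of 26.4 kcal/mol in enthalpy above the reactant at its lowest located minimum at ωB97M-V/def2-TZVP//B3LYP-D3(BJ)/def2-SVP in the gas phase.

In free energy the step has a barrier of 29.4 kcal/mol in free energy (harmonic, 1 atm) above the reactant at its lowest located minimum at ωB97M-V/def2-TZVP//B3LYP-D3(BJ)/def2-SVP in the gas phase. Change the standard state and you meet a barrier of 29.4 kcal/mol in free energy (harmonic, 1 M) above the reactant at its lowest located minimum at ωB97M-V/def2-TZVP//B3LYP-D3(BJ)/def2-SVP in the gas phase. Change the treatment of the low modes and the figure is a barrier of 28.8 kcal/mol in free energy (low modes after Grimme, 1 atm) above the reactant at its lowest located minimum at ωB97M-V/def2-TZVP//B3LYP-D3(BJ)/def2-SVP in the gas phase. With the standard state changed as well, the step has a barrier of 28.8 kcal/mol in free energy (low modes after Grimme, 1 M) above the reactant at its lowest located minimum at ωB97M-V/def2-TZVP//B3LYP-D3(BJ)/def2-SVP in the gas phase.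

Next, hold the structures and vary the method. Keeping the structures of the saddle point and of the minima on both sides as B3LYP-D3(BJ)/def2-SVP gave them, the barrier in electronic energy above the reactant at its lowest located minimum in the gas phase is 24.1 kcal/mol at B3LYP-D3(BJ)/def2-SVP, 25.0 kcal/mol at B3LYP-D3(BJ)/6-31G(d), 27.3 kcal/mol at M06-2X/6-311+G(d,p), 22.7 kcal/mol at PBE0-D3(BJ)/def2-SVP and 29.8 kcal/mol at ωB97M-V/def2-TZVP.

Continuum media come last. For toluene, going from the gas phase to the SMD (solvation model based on density) continuum model of toluene at B3LYP-D3(BJ)/def2-SVP, in electronic energy, moves the barrier, counted from the reactant at its lowest located minimum, by 0.1 kcal/mol, which counts as about the same. For acetonitrile, going from the gas phase to the SMD (solvation model based on density) continuum model of acetonitrile at B3LYP-D3(BJ)/def2-SVP, in electronic energy, moves the barrier, counted from the reactant at its lowest located minimum, by 0.2 kcal/mol, which counts as about the same.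

Where does the step lead? The step has a 0.8 kcal/mol reaction energy in electronic energy between the minima at the two ends of the path at ωB97M-V/def2-TZVP//B3LYP-D3(BJ)/def2-SVP in the gas phase. The step shows a 2.2 kcal/mol reaction energy in electronic energy between the minima at the two ends of the path at B3LYP-D3(BJ)/def2-SVP in the gas phase.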